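Start with the groups on the reacting atoms, as drawn: `[CH:1]#[N+:6][O-:5].COC(=O)[C:9]#[C:2]c1ccccc1>>COC(=O)[c:9]1[cH:1][n:6][o:5][c:2]1-c1ccccc1`. As drawn, from left to right, this step is a 1,3-dipolar cycloaddition of a nitrile oxide to an alkyne. The nitrile oxide here, `[CH:1]#[N+:6][O-:5]`, is the bare one: C1 carries one hydrogen and nothing else beyond its triple bond to N6, N6 holds a formal plus charge, and O5 at the far end holds a formal minus charge. The alkyne, `COC(=O)[C:9]#[C:2]c1ccccc1`, is methyl phenylpropiolate, and neither of its two carbons carries a hydrogen. C9 bears the methyl ester, attached through the carbonyl carbon of that group, and C2 bears the phenyl ring. The drawing also fixes which end meets which: the carbon of the nitrile oxide goes to the ester-bearing carbon, and its oxygen goes to the phenyl-bearing carbon. Two bonds form in this step, C1-C9 and O5-C2. At the saddle point the reacting atoms C1, N6, O5, C2 and C9 form a ring of five atoms. The triple bond C9-C2 drops to a double bond, and the triple bond C1-N6 drops to a double bond. The formal charges on N6 and O5 are gone from the drawing of the product. That product, `COC(=O)[c:9]1[cH:1][n:6][o:5][c:2]1-c1ccccc1`, is an isoxazole, with C1 still bearing its hydrogen, the ester on C9 and the phenyl ring on C2. Counted from the separated molecules: electronic energies, gas phase, geometries from B3LYP-D3(BJ)/def2-SVP throughout. +3.3 kcal/mol: by so much this step's barrier moves from B3LYP-D3(BJ)/def2-SVP, 8.0 kcal/mol, to B3LYP-D3(BJ)/def2-TZVP, 11.3 kcal/mol. Its class, 111 steps computed alike, has a median of +2.8 kcal/mol for that change, with eight of ten from +2.2 kcal/mol to +3.8 kcal/mol: this step lies inside that span. What to allow for on a next step of this class computed alike: 1.0 kcal/mol around the barrier at B3LYP-D3(BJ)/def2-SVP with the class's median added, as in eight of ten or more of these steps. For this step the sum is 10.8 kcal/mol and the barrier at B3LYP-D3(BJ)/def2-TZVP 11.3 kcal/mol: 0.5 kcal/mol apart, within the allowance; taken as it is, the barrier at B3LYP-D3(BJ)/def2-SVP misses that at B3LYP-D3(BJ)/def2-TZVP by 3.3 kcal/mol; this step is itself among the 111 steps counted.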